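`CO[C:2](=[O:3])[N-:5][N+:8]#[C:1]c1cc(F)cc(F)c1`

Nothing here gets taken on trust, so start with the drawing alone. On the left, C1 carries a phenyl ring with two fluorine atoms, each meta to the point of attachment, and C1 is joined to N8 by a triple bond. N8 bears the formal positive charge and is bonded to N5, which bears the formal negative charge. Next to N5 stands C2, the carbonyl carbon of the methoxycarbonyl group: it has a double bond to O3 and a single bond to the methoxy oxygen.

As drawn, the whole change is `CO[C:2](=[O:3])[N-:5][N+:8]#[C:1]c1cc(F)cc(F)c1>>CO[c:2]1[o:3][c:1](-c2cc(F)cc(F)c2)[n:8][n:5]1`. As drawn, from left to right, this step is a ring closure of an N-acyl nitrile imine to a 1,3,4-oxadiazole. The ring closes through the carbonyl oxygen of the alkoxycarbonyl group on nitrogen, not through that group's alkoxy oxygen.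

The drawing on the right holds a five-membered ring. One bond forms, C1-O3. In the same drawing C2-O3 drops to a single bond, C1-N8 drops from a triple to a double bond and N5-C2 rises to a double bond. A drawing settles connections and nothing beyond them: it carries no energies and no distances. For those, the calculation has to speak. For what comes, energies are given in electronic energy at B3LYP-D3(BJ)/def2-SVP in the gas phase and a barrier is counted from the minimum at the reactant end of the path, unless something else is named; the charges are IAO charges and the bond orders are of Wiberg's kind, in the IAO basis.

Begin with C1-O3, the one bond that forms. How far apart are C1 and O3 near the start of the stretch in which the bonds change, and what bond order do they share there? The point at 4% of the stretch of the path in which the bonds change has an electronic energy at B3LYP-D3(BJ)/def2-SVP in the gas phase of 9.1 kcal/mol above the minimum at the reactant end of the path, with 2.48 Å for C1-O3 (bond order 0.09).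

Where does the transition state lie? The transition state lies at 38% of the stretch of the path in which the bonds change. How high is it? The climb comes out as a barrier of 11.4 kcal/mol above the minimum at the reactant end of the path, in electronic energy at B3LYP-D3(BJ)/def2-SVP in the gas phase. A sceptic wants a second figure, and next to it stands a barrier of 9.2 kcal/mol above the minimum at the reactant end of the path, in electronic energy at ωB97M-V/def2-TZVP//B3LYP-D3(BJ)/def2-SVP in the gas phase.

How far has the bond change come at the transition state? Judged by how far the bond change has come at the transition state, 22% (under 40% early, over 60% late), the transition state is early; the per cent of the stretch says where it lies on the way, which is another measure. And where is C1-O3 half changed? C1-O3 is half changed at 63% of the stretch of the path in which the bonds change. The path has a single stage.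

Back to C1-O3: what length and bond order does it have near the close of the stretch in which the bonds change? The point at 96% of the stretch of the path in which the bonds change has an electronic energy at B3LYP-D3(BJ)/def2-SVP in the gas phase of 9.3 kcal/mol below the minimum at the reactant end of the path, with 1.48 Å for C1-O3 (bond order 0.94). From the point at 96% of that stretch the energy has 10.1 kcal/mol yet to fall to the minimum at the product end of the path. The calculation gives a reaction energy of -19.4 kcal/mol between the minima at the two ends of the path, in electronic energy at B3LYP-D3(BJ)/def2-SVP in the gas phase. B3LYP-D3(BJ)/def2-SVP puts this step's reaction energy too high: on the same geometries ωB97M-V/def2-TZVP gives -28.2 kcal/mol.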